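A: Start with what the drawing puts on the reacting atoms in `[H]/[N:2]=[C:5](\O)[CH:3](O)[NH2:9]>>O[C:5]1([NH2:9])[NH:2][CH:3]1O`. On the left, C5 carries a hydroxy group and a double bond to N2, and N2 carries its hydrogen. Next to C5 stands C3, with a second hydroxy group and the amino nitrogen N9.

B: And on the right?

A: A three-membered ring of C5, N2 and C3. N9 now sits on C5, beside the hydroxy group that was there all along, and the hydroxy group on C3 stays where it was. So C5-N9 forms, C3-N2 forms, C3-N9 breaks, and C5-N2 drops to a single bond.

B: The amino group moves over by one carbon, then, and N2 takes its old place on C3. What would one expect from the structures alone?

A: The forecaster reasoned that N2 would push at C3 from the back side of the C3-N9 bond. It thought this push would loosen that bond. It also expected positive character to build at C5 as C3-N9 lengthened, and it pictured N9 swinging over onto C5 at that stage. It concluded that C3-N2 would change before C3-N9.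

B: And the shape of such a path?

A: The forecaster pictured two stages through one transition state. It expected a bridged region behind the saddle that would act as a hidden intermediate.

B: Where would the saddle sit, and how high?

A: The forecaster judged that the saddle would be late, close to a bridged arrangement with the ring nearly closed. It reasoned that breaking a carbon-nitrogen single bond with no catalyst would be costly, and it guessed its barrier from that cost.

B: Then let us walk the path. What are the terms of the comparison?

A: In the calculation, barriers are counted from the minimum at the reactant end of the path; unless something else is named they are given in electronic energy, in the gas phase, at B3LYP-D3(BJ)/def2-SVP. Bond orders are Wiberg bond orders in the IAO basis.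

B: What is there to look at on the way up?

A: Watch N9 between its two carbons, and the gap from N2 to C3. At 24% of the stretch of the path in which the bonds change the electronic energy at B3LYP-D3(BJ)/def2-SVP in the gas phase is 62.4 kcal/mol above the minimum at the reactant end of the path, with C5-N9 at 1.89 Å (bond order 0.22), C3-N2 at 2.34 Å (0.03), C3-N9 at 1.77 Å (0.80).

B: Where does the transition state lie?

A: The transition state lies at 46% of the stretch of the path in which the bonds change. The climb to it is a barrier of 90.9 kcal/mol in electronic energy above the minimum at the reactant end of the path at B3LYP-D3(BJ)/def2-SVP in the gas phase, set beside a barrier of 90.2 kcal/mol in electronic energy above the minimum at the reactant end of the path at ωB97M-V/def2-TZVP//B3LYP-D3(BJ)/def2-SVP in the gas phase. Concerning the height, the blind forecast of 45.0 kcal/mol for the barrier in electronic energy above the minimum at the reactant end of the path at B3LYP-D3(BJ)/def2-SVP in the gas phase came out 45.9 kcal/mol too low. On position along the path, the blind forecast that the transition state would be late does not hold: judged by how far the bond changes have come, the transition state is central.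

B: How do the bonds stand against C3-N2 at that saddle?

A: C5-N9 is further along than C3-N2 at the transition state, and at the transition state, C3-N9 is further along than C3-N2.

B: Do the bonds change together or one after the other?

A: Take the midpoint of each change in turn. C3-N9 reaches half of its change at 40% of the stretch of the path in which the bonds change, and C3-N2 reaches half of its change at 61% of that stretch. C5-N9 reaches half of its change at 39% of that stretch. Along the path C3-N2 lags behind C5-N9. As for the sequence, the blind forecast that C3-N2 would change before C3-N9 along the path does not hold: along the path C3-N2 lags behind C3-N9.

B: And the stages?

A: The forecast that the path would run in two stages does not hold: the path has a single stage.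

B: What should I look at further down the far side?

A: Now the interest moves to N2 and C3, and to what remains between C3 and N9. At 76% of the stretch of the path in which the bonds change the electronic energy at B3LYP-D3(BJ)/def2-SVP in the gas phase is 74.7 kcal/mol above the minimum at the reactant end of the path, with C5-N9 at 1.46 Å (bond order 0.94), C3-N2 at 2.06 Å (0.63), C3-N9 at 2.40 Å (0.08). At 76% of that stretch the path is not yet at its end: the energy there lies 43.8 kcal/mol above the minimum at the product end of the path. The step as a whole carries a 30.9 kcal/mol reaction energy in electronic energy between the minima at the two ends of the path at B3LYP-D3(BJ)/def2-SVP in the gas phase.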